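At the reactant end of the path, before any bond has started to change, a single neutral molecule stands on the left of this reaction, and two stand on the right: `CS[C:3](=[S:1])[O:2][CH2:4][CH2:5]c1ncco1>>CS[C:3]([SH:1])=[O:2].c1coc([CH:5]=[CH2:4])n1`.

As drawn, from left to right, this step is a Chugaev elimination.

What is the molecule on the left? A chain of two carbons, C4 and C5, links two quite different ends. C4 is a methylene carbon bonded to O2. C5 is a methylene carbon too: it carries H5 and one further hydrogen, and it is bonded to an oxazole ring. That ring has five atoms, and C5 is attached at the ring carbon between the ring oxygen and the ring nitrogen. At the other end, O2 joins C4 to C3. C3 has a double bond to S1 and also carries a methylthio group.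

What stands on the right? One product is `CS[C:3](=[O:2])[SH:1]`. Its C3 still carries the methylthio group, but it now has a double bond to O2, and S1 is a thiol sulfur that holds the former H5. The other product is the alkene `[CH2:4]=[CH:5]c1ncco1`, a vinyl group on the same oxazole ring, with C5 on the ring and C4 as the methylene end.

Which bonds must change? One bond forms: H5-S1 is the new bond. Two bonds break: H5-C5 breaks and C4-O2 breaks. Three further bonds change their order in the same step. C5-C4 rises to a double bond, O2-C3 rises to a double bond, and C3-S1 drops to a single bond.

What do the reacting atoms bear? C5 bears the oxazole ring and C4 bears two hydrogens. C3 bears the methylthio group. The bonds inside the oxazole ring and those of the methylthio group stand outside the changes just named, as drawn: the ring and the methylthio group leave the step with the connections they brought to it.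

How are the reacting atoms arranged at the saddle point? S1, C3, O2, C4, C5 and H5 form a ring of six atoms there, with H5 passing from C5 to S1 as C4 parts from O2.

At B3LYP-D3(BJ)/def2-SVP in the gas phase: electronic energies, counted from the minimum at the reactant end of the path; a bond's progress is the share made of its change in Wiberg bond order between the path's two ends. This step's barrier is 39.1 kcal/mol and its reaction energy +6.6 kcal/mol. The saddle point has H5-S1 at 1.70 Å (bond order 0.41), H5-C5 at 1.31 Å (bond order 0.48) and C4-O2 at 1.97 Å (bond order 0.38).

The 61 steps of its class, computed alike, have a median of 45% for how far the three forming and breaking bonds have come at the saddle point, and eight of ten lie between 40% and 51%; here it is 49% on the mean: this step lies inside that span. Of these steps the half with a reaction energy of +3.3 kcal/mol or under has its saddle points at a median of 42%, the other half at 48%: in this class the bonds have come less far at the saddle points of the steps with the lower reaction energies; this step is of the half with the higher reaction energies. Three classes, computed alike and ordered by their median reaction energies, each with that median and, behind it, the median of how far the bonds have come at its saddle points: a 1,3-dipolar cycloaddition of a diazo compound to an alkyne, 248 steps: -44.2 kcal/mol, 26%; a transfer of two hydrogens from formic acid to an imine, drawn as one step, 75 steps: -19.4 kcal/mol, 50%; this step's class, 61 steps: +3.3 kcal/mol, 45%. A next step of this step's class has 6 points to allow for around the class's median: eight of ten or more of its steps keep within that; less far the lower that next step's reaction energy.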